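Start with what sits on the ring in `N#C[C@H:6]1[C:9](=O)[CH:2]=[C:3]1C(F)F>>N#C/[CH:6]=[C:3](/C(F)F)[CH:2]=[C:9]=O`. The ring has four atoms. C6 carries the cyano group and a hydrogen, C3 beside it carries the difluoromethyl group, C9 is the carbonyl carbon, and C2 is the other alkene carbon. As drawn, from left to right, this step is an electrocyclic ring opening of a cyclobutenone to a vinylketene. Read the change off the drawing: C9-C6 breaks, C9-C2 rises to a double bond, C3-C6 rises to a double bond, and C2-C3 drops to a single bond.

What would you expect from the structures alone? The forecaster reasoned that the cyano group on C6 should turn inward as the ring opens, and that this should ease the barrier somewhat. The forecaster thought the carbonyl should keep the barrier below that of a plain cyclobutene, because the ketene should be partly built at the saddle point. The forecaster argued that the gain from opening the ring would be offset by turning the ketone carbonyl into a ketene, and that the conjugation of the enone would be given up. It expected the conjugation of the cyano group in the product to make up part of that cost, and it concluded that the product would lie slightly above the reactant.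

So how high is the climb? Barriers are counted from the reactant at its lowest located minimum; unless something else is named they are given in electronic energy, in the gas phase, at ωB97M-V/def2-TZVP//B3LYP-D3(BJ)/def2-SVP. The calculation gives a 24.5 kcal/mol barrier in electronic energy above the reactant at its lowest located minimum at ωB97M-V/def2-TZVP//B3LYP-D3(BJ)/def2-SVP in the gas phase. The blind forecast of 27.0 kcal/mol for the barrier in electronic energy above the reactant at its lowest located minimum at ωB97M-V/def2-TZVP//B3LYP-D3(BJ)/def2-SVP in the gas phase came out 2.5 kcal/mol too high.

Is that the only number you could quote for this saddle point? Walk through the kinds of energy. Zero-point energy is the energy of vibration that a molecule keeps even in its lowest vibrational state. With that term in place, you have a 23.0 kcal/mol barrier in electronic energy with zero-point energy above the reactant at its lowest located minimum at ωB97M-V/def2-TZVP//B3LYP-D3(BJ)/def2-SVP in the gas phase. Enthalpy comes next, with a 23.0 kcal/mol barrier in enthalpy above the reactant at its lowest located minimum at ωB97M-V/def2-TZVP//B3LYP-D3(BJ)/def2-SVP in the gas phase. Free energy then brings a 23.0 kcal/mol barrier in free energy (harmonic, 1 atm) above the reactant at its lowest located minimum at ωB97M-V/def2-TZVP//B3LYP-D3(BJ)/def2-SVP in the gas phase. Change the standard state and you have a 23.0 kcal/mol barrier in free energy (harmonic, 1 M) above the reactant at its lowest located minimum at ωB97M-V/def2-TZVP//B3LYP-D3(BJ)/def2-SVP in the gas phase. Swap the treatment of the low modes at the original standard state and the figure is a 23.0 kcal/mol barrier in free energy (low modes after Grimme, 1 atm) above the reactant at its lowest located minimum at ωB97M-V/def2-TZVP//B3LYP-D3(BJ)/def2-SVP in the gas phase. Apply both changes and you arrive at a 23.0 kcal/mol barrier in free energy (low modes after Grimme, 1 M) above the reactant at its lowest located minimum at ωB97M-V/def2-TZVP//B3LYP-D3(BJ)/def2-SVP in the gas phase. On the geometry's own method, going from electronic energy to free energy (harmonic, 1 atm) at B3LYP-D3(BJ)/def2-SVP in the gas phase lowers the barrier, counted from the reactant at its lowest located minimum, by 1.5 kcal/mol.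

Now hold the geometries fixed and swap the method. What do you get? On the geometries optimised at B3LYP-D3(BJ)/def2-SVP, the saddle point's and those of the minima on both sides, the barrier in electronic energy above the reactant at its lowest located minimum in the gas phase comes to 21.2 kcal/mol at B3LYP-D3(BJ)/def2-SVP, 24.2 kcal/mol at PBE0-D3(BJ)/def2-SVP, 25.8 kcal/mol at ωB97X-D/6-311+G(d,p), 26.8 kcal/mol at ωB97X-D/def2-SVP and 24.5 kcal/mol at ωB97M-V/def2-TZVP. Take the shifts one at a time. Set against B3LYP-D3(BJ)/def2-SVP, PBE0-D3(BJ)/def2-SVP//B3LYP-D3(BJ)/def2-SVP raises the barrier, counted from the reactant at its lowest located minimum, by 3.0 kcal/mol, both in electronic energy in the gas phase. Next, set against B3LYP-D3(BJ)/def2-SVP, ωB97X-D/6-311+G(d,p)//B3LYP-D3(BJ)/def2-SVP raises the barrier, counted from the reactant at its lowest located minimum, by 4.6 kcal/mol, both in electronic energy in the gas phase. Finally, set against B3LYP-D3(BJ)/def2-SVP, ωB97X-D/def2-SVP//B3LYP-D3(BJ)/def2-SVP raises the barrier, counted from the reactant at its lowest located minimum, by 5.6 kcal/mol, both in electronic energy in the gas phase.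

Where does the step lead? The path has a reaction energy of -8.8 kcal/mol in electronic energy between the minima at the two ends of the path at ωB97M-V/def2-TZVP//B3LYP-D3(BJ)/def2-SVP in the gas phase. The same path also shows a reaction energy of -12.4 kcal/mol in electronic energy between the minima at the two ends of the path at B3LYP-D3(BJ)/def2-SVP in the gas phase. The step further has a reaction energy of -10.3 kcal/mol in electronic energy between the separate, relaxed molecules of the two sides at ωB97M-V/def2-TZVP//B3LYP-D3(BJ)/def2-SVP in the gas phase. The blind forecast of 4.0 kcal/mol for the reaction energy in electronic energy between the separate, relaxed molecules of the two sides at ωB97M-V/def2-TZVP//B3LYP-D3(BJ)/def2-SVP in the gas phase came out 14.3 kcal/mol too high.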